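Which bonds change in `N[C:3]1=[C:8](N)C[C:9](=O)[O:5]1>>N[C:3](=[O:5])[C:8]1(N)C[C:9]1=O`, and what barrier belongs to this step?

A class here gathers steps in which the same bonds change; in this step a carbon-carbon bond forms, a carbon-oxygen bond breaks, a carbon-oxygen single bond becomes a double bond and a carbon-carbon double bond becomes a single bond; its fellow members are steps that start from one molecule, from a public data set, recomputed here. Membership goes by the changing bonds and by which of them share an atom, not by what else the molecule bears; the largest member has 10 non-hydrogen atoms.

Let us take it from the drawing, atom by atom. The bond to be made is C9-C8, and the bond to be broken is C9-O5. The reactant is a five-membered ring that holds O5, C3, C8, a methylene carbon and C9, in that order, with a double bond between C3 and C8. C3 and C8 each bear an amino group. C9 is bonded to the ring oxygen O5 and bears a carbonyl oxygen of its own, and this makes the ring a cyclic ester. Beside the two bonds named above, two others change their order: C3-O5 rises to a double bond, and C3-C8 drops to a single bond. At the saddle point C3, C8, C9 and O5 form a ring of four atoms. The product is a cyclopropanone: the new bond C9-C8 closes a three-membered ring of C8, C9 and the methylene carbon, with C9 as the carbonyl carbon of that ring. C8 now bears an amino group and an amide group, whose carbon is C3 and whose carbonyl oxygen is O5.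

The two barriers told here count from the minimum at the reactant end of the path; in this class one molecule passes through the saddle point; all at B3LYP-D3(BJ)/def2-SVP in the gas phase, the geometries and harmonic frequencies too. No vibration is ever at rest; what all of them keep at absolute zero is the zero-point energy, and its change enters the barrier. The electronic barrier of this step, 40.3 kcal/mol, becomes 38.3 kcal/mol with zero-point energy: the correction amounts to -2.0 kcal/mol. Four in five of 79 counted steps of the class show a correction from -3.1 kcal/mol to -1.4 kcal/mol, median -2.3 kcal/mol; this step's correction lies inside that range. With 2.3 kcal/mol taken off, the electronic barrier met the barrier with zero-point energy within 0.9 kcal/mol in at least four of five counted steps; the same serves for a further step of the class. Here: 38.0 kcal/mol with the median correction, 38.3 kcal/mol by the calculation: 0.3 kcal/mol apart, inside the margin.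

How often such an estimate holds was counted on some computed cases of the class; for further cases it may hold less often.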